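Start with the groups on the reacting atoms in `C[C:5](/[CH:4]=[N:2]/c1cccc(C#N)c1)=[N+:3]=[N-:8]>>C[c:5]1[cH:4][n:2](-c2cccc(C#N)c2)[n:8][n:3]1`. C5 carries a methyl group and is the carbon of the diazo group, whose chain runs on through N3, with the formal positive charge, to the terminal N8, with the formal negative charge. C5 is also joined to C4, a carbon bearing one hydrogen. C4 is doubly bonded to the imine nitrogen N2, and N2 carries a phenyl ring with a cyano group in the meta position. As drawn, from left to right, this step is a ring closure of an alpha-diazoimine to a 1,2,3-triazole. The five atoms N2, C4, C5, N3 and N8 form an open chain in the reactant, with N2 at one end and N8 at the other. One new bond forms in this step: N2-N8 joins those two ends and closes a five-membered ring. In a drawing of the ring with localised bonds, N2-C4 and C5-N3 drop to single bonds and C4-C5 rises to a double bond. N2 now bears three single bonds, to N8, to C4 and to the phenyl ring, and the formal charges on N3 and N8 are gone.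

The two barriers told here count from the minimum at the reactant end of the path; in this class one molecule passes through the saddle point; all at B3LYP-D3(BJ)/def2-SVP, geometries and harmonic frequencies too, as an ideal gas at 298.15 K and 1 atm. Zero-point energy, thermal enthalpy and entropy all change on the way up; the first two changes, and minus the temperature times the third, make the electronic barrier a free energy of activation. This step's barrier: 7.0 kcal/mol in electronic energy, 7.8 kcal/mol in free energy; the correction is +0.8 kcal/mol. Taken alone the entropy term amounts to +1.7 kcal/mol; with one molecule, translation is kept and rotation nearly so, and what changes is vibration. Four in five of 38 counted steps of the class show a correction from +0.2 kcal/mol to +1.1 kcal/mol, median +0.8 kcal/mol; this step's correction lies inside that range. On a further step of the class add 0.8 kcal/mol to the electronic barrier and keep a margin of 0.6 kcal/mol: that held in at least four of five counted steps. Here: 7.0 kcal/mol plus 0.8 kcal/mol makes 7.8 kcal/mol, against 7.8 kcal/mol computed: 0.0 kcal/mol apart, inside the margin.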